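`F[C:8]([CH:9]=[CH2:1])=[CH2:4].CO/[CH:7]=[CH:2]/C=O>>CO[C@@H:7]1[CH2:4][C:8](F)=[CH:9][CH2:1][C@H:2]1C=O`

`F[C:8]([CH:9]=[CH2:1])=[CH2:4].O=C/[CH:2]=[CH:7]/C(F)(F)F>>O=C[C@H:2]1[CH2:1][CH:9]=[C:8](F)[CH2:4][C@@H:7]1C(F)(F)F`

Each of the two reactions drawn here, read from left to right, is a Diels-Alder reaction.

Both reactions use the same diene, a chain of four carbons in the sequence C4, C8, C9, C1, with double bonds at C8-C4 and C1-C9 and a fluorine on the inner carbon C8. The partner in both reactions is an alkene with its double bond at C2-C7 and a formyl group on C2. The two ends of the diene join the two alkene carbons: C1-C2 forms and C4-C7 forms, so a six-membered ring closes. C8-C4, C1-C9 and C2-C7 each drop to a single bond, C9-C8 rises to a double bond, and no bond breaks outright. The one changed group stands on C7, an atom that gains a bond. In the methoxy member, C7 carries a methoxy group, attached through its oxygen; in the trifluoromethyl member, C7 carries a trifluoromethyl group, attached through its carbon. Each product is a cyclohexene with the fluorine on a carbon of the ring double bond. Its neighbouring stereocentres C2 and C7 bear the formyl group and the varied group.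

Gaps of 1.0 kcal/mol or less are left uncalled; the numbers compared are electronic energies in the gas phase; both members' barriers are counted from the separated molecules; the energies at both levels rest on the geometries optimised at B3LYP-D3(BJ)/def2-SVP. Each member's transition state is the endo one; the exo paths are not compared here.

At B3LYP-D3(BJ)/def2-SVP the calculation gives 17.3 kcal/mol for the methoxy member and 7.3 kcal/mol for the trifluoromethyl member; the gap is 10.0 kcal/mol, and the lower barrier is the trifluoromethyl member's.

The methoxy member's barrier stands at 21.9 kcal/mol and the trifluoromethyl member's at 12.6 kcal/mol at B3LYP-D3(BJ)/def2-TZVP; the gap is 9.3 kcal/mol, and the lower barrier is the trifluoromethyl member's.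

The barriers move by +4.6 kcal/mol for the methoxy member and by +5.3 kcal/mol for the trifluoromethyl member between B3LYP-D3(BJ)/def2-SVP and B3LYP-D3(BJ)/def2-TZVP: the gap (the trifluoromethyl member's barrier less the methoxy member's) goes from -10.0 kcal/mol to -9.3 kcal/mol and so moves by 0.7 kcal/mol.

Among 3,505 counted pairs that 3,749 reactions of the class form, 4.1 kcal/mol is the median size of a barrier's move and 0.3 kcal/mol that of a gap's; eight of ten gaps move by 0.7 kcal/mol or less; counted over the 2,051 pairs whose gap is called at B3LYP-D3(BJ)/def2-SVP: the same order at B3LYP-D3(BJ)/def2-TZVP in 1,809, the other order in 2, too close to call in 240; the count holds this pair too.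

Should a further pair of this class come up, the gap at B3LYP-D3(BJ)/def2-SVP carries over to B3LYP-D3(BJ)/def2-TZVP as it is, within 0.7 kcal/mol in eight cases of ten; against a gap's 0.3 kcal/mol, a barrier's own median move is 4.1 kcal/mol: twice as much or more; what is counted is how the change of level carries through a pair, not the error of either level.

With 0.7 kcal/mol, the move of this pair's gap lies within the 0.7 kcal/mol that eight of ten keep; the order of the two holds, with the trifluoromethyl member the lower at B3LYP-D3(BJ)/def2-SVP as at B3LYP-D3(BJ)/def2-TZVP.

How often such an estimate holds was counted on some computed cases of the class; for further cases it may hold less often.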